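What happens to the bonds in `O=[S@:9]1[CH2:3][C:7](c2ccccc2F)=[CH:8][CH2:5][O:1]1>>O=[S:9]=[O:1].Fc1ccccc1[C:7](=[CH2:3])[CH:8]=[CH2:5]`?

Two bonds have to be broken, C3-S9 and C5-O1, and no two separate atoms are newly joined: every other change is a change of bond order between atoms already bonded. The step drawn here, read from left to right, is a retro-hetero-Diels-Alder loss of sulfur dioxide from a sultine to a diene.

Start with the reactant, `O=[S@:9]1[CH2:3][C:7](c2ccccc2F)=[CH:8][CH2:5][O:1]1`. Its ring has six members, which run S9, C3, C7, C8, C5, O1 and close from O1 back to S9. C3 and C5 are both methylene carbons: C3 links S9 to C7, and C5 links C8 to O1. S9 has single bonds to C3 and O1 and a double bond to an oxygen outside the ring, and it is drawn as a stereocentre. C7 and C8 share the one double bond of the ring. C8 bears one hydrogen. C7 bears the aryl group, a benzene ring with a fluorine on the carbon next to the one joined to C7.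

Now the changes. With C3-S9 broken, C3-C7 rises to a double bond. With C5-O1 broken, C8-C5 rises to a double bond. C7-C8 drops to a single bond, and O1-S9 rises to a double bond. Two molecules result: sulfur dioxide, `O=S=O`, whose sulfur is no longer a stereocentre, and the diene `[CH2:5]=[CH:8][C:7](=[CH2:3])c1ccccc1F`, whose C7 keeps the aryl group.

At the saddle point the reacting atoms form a ring of six atoms, and the shape of that transition state is exo.

Geometries from B3LYP-D3(BJ)/def2-SVP; on them electronic energies in the gas phase, barriers from the reactant at its lowest located minimum. This step's barrier reads 27.2 kcal/mol at M06-2X/def2-TZVP and 26.6 kcal/mol at ωB97M-V/def2-TZVP, a move by -0.6 kcal/mol. In its class, 96 steps computed alike, the same change comes to -0.4 kcal/mol in the median and to between -0.9 kcal/mol and +0.4 kcal/mol in eight of ten: this step lies inside that span. The class's median move, -0.4 kcal/mol, is small: what counts on a next step of this class computed alike is the allowance: the barrier at M06-2X/def2-TZVP with the median added came within 0.8 kcal/mol of the barrier at ωB97M-V/def2-TZVP in eight of ten or more of these steps. On this step itself 27.2 kcal/mol with the median added gives 26.8 kcal/mol, 0.2 kcal/mol from the 26.6 kcal/mol at ωB97M-V/def2-TZVP: within that allowance; taken as it is, the barrier at M06-2X/def2-TZVP misses that at ωB97M-V/def2-TZVP by 0.6 kcal/mol; this step is itself among the 96 steps counted.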